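In `CC(=O)N[c:2]1o[cH:8][cH:4][cH:3]1` the acetamido nitrogen is attached to C2, a ring carbon next to the ring oxygen of the five-membered furan. C8, on the other side of that oxygen, carries a hydrogen, as do C3 and C4. In `O=[N+]([O-])[CH:7]=[CH2:1]` the nitro group sits on C7, and C1 is an unsubstituted methylene end. The product `CC(=O)N[C@:2]12O[C@H:8]([CH:4]=[CH:3]1)[C@H:7]([N+](=O)[O-])[CH2:1]2` joins the two molecules at both ends of the four-carbon chain C2, C3, C4, C8. Two bonds form: C2-C1 is a new bond between the carbon bearing the amide nitrogen and the methylene end, and C8-C7 is a new bond between the hydrogen-bearing furan carbon and the carbon bearing the nitro group. Inside the former furan, C2-C3 drops to a single bond, C4-C8 drops to a single bond, and C3-C4 rises to a double bond. In the former alkene, C1-C7 drops to a single bond. The ring oxygen stays bonded to C2 and C8 and becomes the bridge of the bicyclic product. At the saddle point the reacting atoms C1, C2, C3, C4, C8 and C7 form a ring of six atoms, and the approach is endo.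

The saddle point and the minima on both sides were optimised at B3LYP-D3(BJ)/def2-SVP in the gas phase; every other level enters as a single point on those geometries. How high is the barrier of this step, and how does the number differ when a different level is applied to these structures? As the convention for the energies, what follows is electronic energy at B3LYP-D3(BJ)/def2-SVP in the gas phase wherever nothing else is named, with each barrier counted from the separated molecules.

The shifts come ahead of the barriers, beginning with the levels whose names are closest to that of the optimisation. With the same basis set, in electronic energy in the gas phase, the change from B3LYP-D3(BJ)/def2-SVP to B3LYP/def2-SVP//B3LYP-D3(BJ)/def2-SVP raises the barrier, counted from the separated molecules, by 9.7 kcal/mol. With the other basis set, in electronic energy in the gas phase, the change from B3LYP-D3(BJ)/def2-SVP to B3LYP/6-31G(d)//B3LYP-D3(BJ)/def2-SVP raises the barrier, counted from the separated molecules, by 9.1 kcal/mol (this shift includes the effect of dropping the dispersion correction). Next come the two levels built on a different functional. For one of them, in electronic energy in the gas phase, the change from B3LYP-D3(BJ)/def2-SVP to M06-2X/6-31G(d)//B3LYP-D3(BJ)/def2-SVP moves the barrier, counted from the separated molecules, by 0.3 kcal/mol, which counts as about the same. For its partner, in electronic energy in the gas phase, the change from B3LYP-D3(BJ)/def2-SVP to M06-2X/6-311+G(d,p)//B3LYP-D3(BJ)/def2-SVP raises the barrier, counted from the separated molecules, by 1.4 kcal/mol. For the remaining level, in electronic energy in the gas phase, the change from B3LYP-D3(BJ)/def2-SVP to ωB97X-D/6-311+G(d,p)//B3LYP-D3(BJ)/def2-SVP raises the barrier, counted from the separated molecules, by 3.6 kcal/mol.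

What are the barriers themselves? The optimisation level itself yields a barrier of 14.1 kcal/mol in electronic energy above the separated molecules at B3LYP-D3(BJ)/def2-SVP in the gas phase. The single point that comes next yields a barrier of 23.7 kcal/mol in electronic energy above the separated molecules at B3LYP/def2-SVP//B3LYP-D3(BJ)/def2-SVP in the gas phase. Then comes a barrier of 23.2 kcal/mol in electronic energy above the separated molecules at B3LYP/6-31G(d)//B3LYP-D3(BJ)/def2-SVP in the gas phase. The fourth entry of the series is a barrier of 13.8 kcal/mol in electronic energy above the separated molecules at M06-2X/6-31G(d)//B3LYP-D3(BJ)/def2-SVP in the gas phase. It is succeeded by a barrier of 15.5 kcal/mol in electronic energy above the separated molecules at M06-2X/6-311+G(d,p)//B3LYP-D3(BJ)/def2-SVP in the gas phase. The series closes with a barrier of 17.7 kcal/mol in electronic energy above the separated molecules at ωB97X-D/6-311+G(d,p)//B3LYP-D3(BJ)/def2-SVP in the gas phase.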